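`C/[N:6]=[C:7](\c1ccoc1)[O:1][c:3]1ccccc1`

Find the two bonds to be made and broken, C3-N6 and C3-O1, in `C/[N:6]=[C:7](\c1ccoc1)[O:1][c:3]1ccccc1>>C[N:6]([C:7](c1ccoc1)=[O:1])[c:3]1ccccc1`. What do you see on the left side? C3 of the phenyl ring is bonded to O1, O1 is bonded to C7, and C7 is double-bonded to N6, which carries the methyl group. And on the right side? C3 is bonded to N6, and O1 stands on C7 alone. You can now say what has to happen: C3-N6 forms and C3-O1 breaks. Meanwhile O1-C7 rises to a double bond and C7-N6 drops to a single bond. The furan ring stays on C7 on both sides.

The step drawn here, read from left to right, is a Chapman rearrangement.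

The saddle point and the minima on both sides were optimised at B3LYP-D3(BJ)/def2-SVP, and every other level you meet in this case is a single point on those geometries. So ask yourself three things. How high is the barrier at the geometry's own level? What does each single point give? How far does each one differ from the geometry's own level?

You need one convention before any energy: barriers are counted from the reactant at its lowest located minimum; unless something else is named they are given in electronic energy, in the gas phase, at B3LYP-D3(BJ)/def2-SVP. For the geometry's own level, the calculation has a 40.2 kcal/mol barrier in electronic energy above the reactant at its lowest located minimum at B3LYP-D3(BJ)/def2-SVP in the gas phase. Now go through the single points one at a time. The first yields a 40.3 kcal/mol barrier in electronic energy above the reactant at its lowest located minimum at B3LYP/6-31G(d)//B3LYP-D3(BJ)/def2-SVP in the gas phase. The second yields a 40.5 kcal/mol barrier in electronic energy above the reactant at its lowest located minimum at B3LYP-D3(BJ)/6-31G(d)//B3LYP-D3(BJ)/def2-SVP in the gas phase. With the third you reach a 38.2 kcal/mol barrier in electronic energy above the reactant at its lowest located minimum at PBE0-D3(BJ)/def2-TZVP//B3LYP-D3(BJ)/def2-SVP in the gas phase. The fourth brings a 40.8 kcal/mol barrier in electronic energy above the reactant at its lowest located minimum at ωB97X-D/def2-SVP//B3LYP-D3(BJ)/def2-SVP in the gas phase. The fifth brings a 40.7 kcal/mol barrier in electronic energy above the reactant at its lowest located minimum at ωB97X-D/def2-TZVP//B3LYP-D3(BJ)/def2-SVP in the gas phase.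

What about the two ends of the step? At the geometry's own level, you find a -21.7 kcal/mol reaction energy in electronic energy between the separate, relaxed molecules of the two sides at B3LYP-D3(BJ)/def2-SVP in the gas phase. Keep the order you used for the barriers. The first single point yields a -17.6 kcal/mol reaction energy in electronic energy between the separate, relaxed molecules of the two sides at B3LYP/6-31G(d)//B3LYP-D3(BJ)/def2-SVP in the gas phase. The second yields a -20.6 kcal/mol reaction energy in electronic energy between the separate, relaxed molecules of the two sides at B3LYP-D3(BJ)/6-31G(d)//B3LYP-D3(BJ)/def2-SVP in the gas phase. The third brings a -21.2 kcal/mol reaction energy in electronic energy between the separate, relaxed molecules of the two sides at PBE0-D3(BJ)/def2-TZVP//B3LYP-D3(BJ)/def2-SVP in the gas phase. The fourth brings a -23.3 kcal/mol reaction energy in electronic energy between the separate, relaxed molecules of the two sides at ωB97X-D/def2-SVP//B3LYP-D3(BJ)/def2-SVP in the gas phase. The fifth comes to a -21.3 kcal/mol reaction energy in electronic energy between the separate, relaxed molecules of the two sides at ωB97X-D/def2-TZVP//B3LYP-D3(BJ)/def2-SVP in the gas phase.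

Back to the barrier, then, and to your third question. Set each single point beside the geometry's own level, in that same order. Begin with the first: in electronic energy in the gas phase, the change from B3LYP-D3(BJ)/def2-SVP to B3LYP/6-31G(d)//B3LYP-D3(BJ)/def2-SVP moves the barrier, counted from the reactant at its lowest located minimum, by 0.1 kcal/mol, which counts as about the same. What of the second? In electronic energy in the gas phase, the change from B3LYP-D3(BJ)/def2-SVP to B3LYP-D3(BJ)/6-31G(d)//B3LYP-D3(BJ)/def2-SVP moves the barrier, counted from the reactant at its lowest located minimum, by 0.3 kcal/mol, which counts as about the same. And the third? In electronic energy in the gas phase, the change from B3LYP-D3(BJ)/def2-SVP to PBE0-D3(BJ)/def2-TZVP//B3LYP-D3(BJ)/def2-SVP lowers the barrier, counted from the reactant at its lowest located minimum, by 2.0 kcal/mol. Take the fourth: in electronic energy in the gas phase, the change from B3LYP-D3(BJ)/def2-SVP to ωB97X-D/def2-SVP//B3LYP-D3(BJ)/def2-SVP moves the barrier, counted from the reactant at its lowest located minimum, by 0.6 kcal/mol, which counts as about the same. That leaves the fifth: in electronic energy in the gas phase, the change from B3LYP-D3(BJ)/def2-SVP to ωB97X-D/def2-TZVP//B3LYP-D3(BJ)/def2-SVP moves the barrier, counted from the reactant at its lowest located minimum, by 0.5 kcal/mol, which counts as about the same.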